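Let us look at what sits on the reacting atoms in `C[Si](C)(C)O[C:9]([CH:4]=[CH2:3])=[CH2:5].FC(F)[CH:8]=[O:2]>>C[Si](C)(C)O[C:9]1=[CH:4][CH2:3][O:2][C@H:8](C(F)F)[CH2:5]1`. C9 carries the trimethylsilyloxy group and is bonded to C5 and C4. C8 is the aldehyde carbon, double bonded to O2, and it carries the difluoromethyl group. C5-C8 forms and C3-O2 forms, so a ring of six atoms closes. C9-C4 rises to a double bond, while C5-C9, C4-C3 and C8-O2 each drop to a single bond.

As drawn, from left to right, this step is a hetero-Diels-Alder reaction of a diene with a heterodienophile.

From the structures one would expect the silyloxy group on C9 to push electron density onto C5. The forecaster reasoned that the difluoromethyl group should make C8 an unusually electrophilic carbonyl carbon. It reasoned that this push-pull pairing would bring the barrier well below that of an unactivated diene with a plain aldehyde. For the reaction energy, the forecaster reasoned that two pi bonds would be traded for two sigma bonds. The forecaster argued that losing the diene's conjugation and a strong carbonyl pi bond should make the step less exothermic than an all-carbon cycloaddition; it expected the step to stay clearly downhill.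

To put a height on the climb, here the level is ωB97M-V/def2-TZVP//B3LYP-D3(BJ)/def2-SVP in the gas phase, energies are told in electronic energy and a barrier is measured from the separated molecules, save where something else is named. The path computed for this step runs through the endo saddle point, though the exo one is lower in energy. The calculation finds a 15.8 kcal/mol barrier at ωB97M-V/def2-TZVP//B3LYP-D3(BJ)/def2-SVP in the gas phase, in electronic energy, above the separated molecules. As for that height, the blind forecast of 17.0 kcal/mol for the barrier in electronic energy above the separated molecules at ωB97M-V/def2-TZVP//B3LYP-D3(BJ)/def2-SVP in the gas phase came out 1.2 kcal/mol too high, which counts as a hit.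

We keep this saddle point and go through the kinds of energy. With zero-point energy included, we write a 17.8 kcal/mol barrier at ωB97M-V/def2-TZVP//B3LYP-D3(BJ)/def2-SVP in the gas phase, in electronic energy with zero-point energy, above the separated molecules. Enthalpy brings us to a 16.9 kcal/mol barrier at ωB97M-V/def2-TZVP//B3LYP-D3(BJ)/def2-SVP in the gas phase, in enthalpy, above the separated molecules. For free energy we have a 32.1 kcal/mol barrier at ωB97M-V/def2-TZVP//B3LYP-D3(BJ)/def2-SVP in the gas phase, in free energy (harmonic, 1 atm), above the separated molecules. The treatment of low modes gives us a 32.5 kcal/mol barrier at ωB97M-V/def2-TZVP//B3LYP-D3(BJ)/def2-SVP in the gas phase, in free energy (low modes after Grimme, 1 atm), above the separated molecules. The standard state of a free energy for dissolved molecules fixes each species at unit molar concentration in place of unit pressure. On that footing the harmonic treatment gives a 30.2 kcal/mol barrier at ωB97M-V/def2-TZVP//B3LYP-D3(BJ)/def2-SVP in the gas phase, in free energy (harmonic, 1 M), above the separated molecules. The low-mode treatment gives a 30.6 kcal/mol barrier at ωB97M-V/def2-TZVP//B3LYP-D3(BJ)/def2-SVP in the gas phase, in free energy (low modes after Grimme, 1 M), above the separated molecules.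

Now we hold the structures fixed and change the method. One set of structures, the saddle point and the minima on both sides as optimised at B3LYP-D3(BJ)/def2-SVP, gives a barrier in electronic energy above the separated molecules in the gas phase of 8.6 kcal/mol at B3LYP-D3(BJ)/def2-SVP, 13.7 kcal/mol at B3LYP-D3(BJ)/def2-TZVP, 15.9 kcal/mol at ωB97X-D/def2-TZVP and 15.8 kcal/mol at ωB97M-V/def2-TZVP. Two comparisons with the geometry's own level go on the board. In the first, set against B3LYP-D3(BJ)/def2-SVP, B3LYP-D3(BJ)/def2-TZVP//B3LYP-D3(BJ)/def2-SVP raises the barrier, counted from the separated molecules, by 5.1 kcal/mol; both barriers are in electronic energy in the gas phase. In the second, set against B3LYP-D3(BJ)/def2-SVP, ωB97X-D/def2-TZVP//B3LYP-D3(BJ)/def2-SVP raises the barrier, counted from the separated molecules, by 7.3 kcal/mol; both barriers are in electronic energy in the gas phase.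

Last, we ask what a surrounding continuum does to the climb. Going from the gas phase to a conductor-like polarizable continuum model of acetonitrile at B3LYP-D3(BJ)/def2-SVP, in electronic energy, lowers the barrier, counted from the separated molecules, by 1.9 kcal/mol. On the same solvent we can try a second model: going from the gas phase to the SMD (solvation model based on density) continuum model of acetonitrile at B3LYP-D3(BJ)/def2-SVP, in electronic energy, lowers the barrier, counted from the separated molecules, by 2.1 kcal/mol. For the other solvent on our board, going from the gas phase to a conductor-like polarizable continuum model of toluene at B3LYP-D3(BJ)/def2-SVP, in electronic energy, moves the barrier, counted from the separated molecules, by 1.0 kcal/mol: the two values count as about the same.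

Where does the step lead? We note a -28.1 kcal/mol reaction energy at B3LYP-D3(BJ)/def2-SVP in the gas phase, in electronic energy, between the minima at the two ends of the path. We find a -30.7 kcal/mol reaction energy at ωB97M-V/def2-TZVP//B3LYP-D3(BJ)/def2-SVP in the gas phase, in electronic energy, between the minima at the two ends of the path. We add a -32.5 kcal/mol reaction energy at ωB97M-V/def2-TZVP//B3LYP-D3(BJ)/def2-SVP in the gas phase, in electronic energy, between the separate, relaxed molecules of the two sides. The blind forecast of -22.0 kcal/mol for the reaction energy in electronic energy between the separate, relaxed molecules of the two sides at ωB97M-V/def2-TZVP//B3LYP-D3(BJ)/def2-SVP in the gas phase came out 10.5 kcal/mol too high.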